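Begin with what the drawings show, and take nothing else on trust. One reaction is `C/[N+:6]([CH2-:8])=[CH:9]/[C:7](C)=O.C[CH:1]=[CH2:3]>>C[N:6]1[CH2:8][CH2:3][C@H:1](C)[C@H:9]1[C:7](C)=O`, the acetyl member; the other is `C/[N+:6]([CH2-:8])=[CH:9]/c1ccc(F)cc1.C[CH:1]=[CH2:3]>>C[N:6]1[CH2:8][CH2:3][C@@H:1](C)[C@@H:9]1c1ccc(F)cc1`, the 4-fluorophenyl member. Each dipole has N6 in its middle, a bare methylene end at C8 and a substituted end at C9. The alkene is the same in both, with its methyl group on C1. C9-C1 forms and C8-C3 forms, so a ring of five atoms closes, and C1-C3 and N6-C9 each drop to a single bond. The one change stands on C9: this atom takes a new bond, and it carries the acetyl group in one member and the 4-fluorophenyl group in the other.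

What should a group on that atom do? The forecaster reasoned that the acetyl group would pull electron density out of the dipole and stabilise it. It expected a lower filled orbital and a weaker interaction with the alkene. The 4-fluorophenyl group should be a milder perturbation that would leave the filled orbital higher. The forecaster concluded that the 4-fluorophenyl member would have the lower barrier. It guessed a size for the gap too, which would come from the stabilisation of the acetyl dipole.

Unless something else is named, an energy here is an electronic energy at ωB97M-V/def2-TZVP on geometries from B3LYP-D3(BJ)/def2-SVP in the gas phase and a barrier is counted from the separated molecules. On the order of the two members, the blind forecast that the 4-fluorophenyl member would have the lower barrier holds: the barrier in electronic energy above the separated molecules at ωB97M-V/def2-TZVP//B3LYP-D3(BJ)/def2-SVP in the gas phase for the 4-fluorophenyl member, 3.1 kcal/mol, is lower than that for the acetyl member, 6.7 kcal/mol. The blind forecast of 3.0 kcal/mol for the gap by which the 4-fluorophenyl member would lie below the other, both barriers taken in electronic energy above the separated molecules at ωB97M-V/def2-TZVP//B3LYP-D3(BJ)/def2-SVP in the gas phase, came out 0.6 kcal/mol too small, which counts as a hit. Stated as a difference, the barrier in electronic energy above the separated molecules at ωB97M-V/def2-TZVP//B3LYP-D3(BJ)/def2-SVP in the gas phase of the 4-fluorophenyl member lies 3.6 kcal/mol below that of the acetyl member.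

A barrier alone says nothing about the structure at the top, so what do the transition states look like? The acetyl member has an endo transition state, with its carbonyl group turned s-cis to the reacting N6-C9 double bond beside it, and the 4-fluorophenyl member has an endo one. Are the new bonds equally far along in the two? Bond orders are Wiberg bond orders in the IAO basis, at B3LYP-D3(BJ)/def2-SVP. The transition state is early in both members. Start at C9, where the group sits: the two members are about the same in the mean share of their change in bond order that the two forming bonds have made and the share of its change in bond order that C9-C1 has made, all at the transition state. That leaves the other end of the dipole, at the methylene carbon. The share of its change in bond order that C8-C3 has made at the transition state of the 4-fluorophenyl member, 29%, is smaller than that at the transition state of the acetyl member, 37%. How evenly do the two forming bonds change, then? The synchronicity at the transition state of the acetyl member, 0.77, is smaller than that at the transition state of the 4-fluorophenyl member, 0.90. Where does each step end? The reaction energy in electronic energy between the separate, relaxed molecules of the two sides at ωB97M-V/def2-TZVP//B3LYP-D3(BJ)/def2-SVP in the gas phase for the 4-fluorophenyl member, -72.9 kcal/mol, is lower than that for the acetyl member, -57.3 kcal/mol. A sceptic also asks what the barriers look like by another method: the barrier in electronic energy above the separated molecules at B3LYP-D3(BJ)/def2-SVP in the gas phase for the 4-fluorophenyl member, 0.7 kcal/mol, is lower than that for the acetyl member, 2.7 kcal/mol.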